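`CO[C@H:2]1[CH:7]=[C:3](c2cccnc2)[C:4]1=O`

Look at the ring to begin with. It has four atoms: C2, C7, C3 and C4. C2 carries a methoxy group and one hydrogen. Its neighbour C7 carries only a hydrogen and is joined by a double bond to C3. C3 carries the pyridine ring. C4 is a carbonyl carbon, bonded to C3 and C2 as well as to its oxygen, so the carbon with the methoxy group and the carbonyl carbon are directly joined. Which atoms should you watch? The step as drawn tells you: `CO[C@H:2]1[CH:7]=[C:3](c2cccnc2)[C:4]1=O>>CO/[CH:2]=[CH:7]\[C:3](c1cccnc1)=[C:4]=O`. The step drawn here, read from left to right, is an electrocyclic ring opening of a cyclobutenone to a vinylketene.

Compare the two sides and you can list the changes yourself. C4-C2 breaks. C4-C3 rises to a double bond, and C4 becomes the ketene carbon that carries the oxygen. C7-C2 rises to a double bond. C3-C7 drops to a single bond. On the right of the arrow, the methoxy group and C3 stand on the same side of the C7-C2 double bond, and the pyridine ring stays on C3.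

What would you expect from that alone, with no calculation at hand? The forecaster reasoned that a step with no atom transferred would pass through one transition state and run as one continuous stage. The forecaster judged that the methoxy group would have to turn inward to reach the drawn geometry. It reasoned that an oxygen lone pair turned inward should push into the breaking bond and add to the barrier. The forecaster expected the pyridine ring to conjugate with the new diene and ketene, and it reasoned that the step should be close to thermoneutral. The forecaster argued that such a step should have a central transition state.

Now to the calculation, and two conventions come in here. What follows is electronic energy at B3LYP-D3(BJ)/def2-SVP in the gas phase wherever nothing else is named, with each barrier counted from the minimum at the reactant end of the path. Also, the bond orders are of Wiberg's kind, in the IAO basis.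

Walk the path from the reactant end. Watch C4-C2, the bond that breaks, and note its length and its bond order at each point you visit. What do you see near the reactant end of the stretch? In the calculation, at 3% of the stretch of the path in which the bonds change the electronic energy at B3LYP-D3(BJ)/def2-SVP in the gas phase is 11.0 kcal/mol above the minimum at the reactant end of the path, with C4-C2 at 1.69 Å (bond order 0.83).

Next comes the saddle point. Where does the transition state lie? On the computed path, the transition state lies at 48% of the stretch of the path in which the bonds change. As to what that position amounts to, the blind forecast that the transition state would be central holds: judged by how far the bond changes have come, the transition state is central.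

How high is that saddle point? The computed profile carries a barrier in electronic energy above the minimum at the reactant end of the path at B3LYP-D3(BJ)/def2-SVP in the gas phase that comes to 31.9 kcal/mol. Beside it stands a barrier in electronic energy above the minimum at the reactant end of the path at ωB97M-V/def2-TZVP//B3LYP-D3(BJ)/def2-SVP in the gas phase that comes to 36.7 kcal/mol. For the height of the saddle, the blind forecast of 36.0 kcal/mol for the barrier in electronic energy above the minimum at the reactant end of the path at B3LYP-D3(BJ)/def2-SVP in the gas phase came out 4.1 kcal/mol too high.

Now return to the same ring bond on the other side of the saddle point, where at 74% of the stretch of the path in which the bonds change the electronic energy at B3LYP-D3(BJ)/def2-SVP in the gas phase is 23.3 kcal/mol above the minimum at the reactant end of the path, with C4-C2 at 2.34 Å (bond order 0.16). The point at 74% of that stretch is not the path's end: its energy stands 24.9 kcal/mol above the minimum at the product end of the path. The step as a whole has a reaction energy in electronic energy between the minima at the two ends of the path at B3LYP-D3(BJ)/def2-SVP in the gas phase that comes to -1.6 kcal/mol.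

How many stages does the path have from end to end? The blind forecast that the path would run in one stage holds: the path has a single stage.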